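`Cl[C:8]1=[CH:1][CH:7]=[CH:9]C1.N#C[C:4]#[CH:5]>>N#C[C:4]1=[CH:5][C@:8]2(Cl)C[C@H:9]1[CH:7]=[CH:1]2`

`C[C:8]1=[CH:1][CH:7]=[CH:9]C1.N#C[C:4]#[CH:5]>>C[C@:8]12C[C@H:9]([CH:7]=[CH:1]1)[C:4](C#N)=[CH:5]2`

The two reactions drawn here belong to one class: read from left to right, each is a Diels-Alder reaction with an alkyne as the dienophile.

Both reactions use the same alkyne and the same five-membered carbon ring. The alkyne carries a cyano group on C4 and a hydrogen on C5. The ring is a cyclopentadiene: one double bond joins C8 and C1, another joins C7 and C9, a single bond C1-C7 links the two, and a methylene carbon closes the ring between C9 and C8. That gives a four-carbon diene with C8 and C9 as its ends. Two new bonds form, C8-C5 and C9-C4, and nothing is cut off either molecule. C8-C1 drops to a single bond, C7-C9 drops to a single bond, C1-C7 rises to a double bond, and the triple bond C5-C4 drops to a double bond.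

One group is changed, and it sits on C8: the chloro member has a chlorine atom there, the methyl member a methyl group. C8 gains the new bond to C5, so the changed group stands directly on a reacting atom. Each product is a norbornadiene: a six-membered ring of C8, C1, C7, C9, C4 and C5, bridged across C8 and C9 by the methylene carbon.

The energies in both media rest on the geometries optimised in the gas phase; the kind of energy and the level stay the same throughout: electronic energy, at B3LYP-D3(BJ)/def2-SVP; no lower barrier is named where the two lie within 1.0 kcal/mol; both members' barriers are counted from the separated molecules.

In the gas phase the barrier is 10.8 kcal/mol for the chloro member and 10.2 kcal/mol for the methyl member, a gap of 0.6 kcal/mol: too close to call.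

For the chloro member the barrier in a conductor-like polarizable continuum model of acetonitrile is 10.8 kcal/mol, for the methyl member it is 9.4 kcal/mol; the methyl member's is the lower by 1.4 kcal/mol.

Between the gas phase and the conductor-like model of acetonitrile the two barriers move by 0.0 kcal/mol (the chloro member) and -0.8 kcal/mol (the methyl member); the gap between the two, counted as the methyl member's barrier less the chloro member's, changes from -0.6 kcal/mol to -1.4 kcal/mol, by 0.8 kcal/mol.

With 61 pairs of 81 reactions of this class counted, a gap moves by 0.5 kcal/mol in the median where a barrier moves by 1.3 kcal/mol (sizes alone), and by 0.9 kcal/mol or less in eight pairs of ten; among the 39 pairs with a called gap in the gas phase the order is the same in the conductor-like model of acetonitrile for 37, the other way round for none and too close to call for 2; this pair is one of those counted.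

As for a further pair of this class, the gap in the conductor-like model of acetonitrile is usually found within 0.9 kcal/mol of the gap in the gas phase; a barrier by itself moves by 1.3 kcal/mol in the median, at least twice as far as a gap (0.5 kcal/mol); how true the continuum model is lies outside these numbers.

This pair's own move of the gap, 0.8 kcal/mol, lies within the 0.9 kcal/mol of eight in ten; the order of the two is too close to call in the gas phase and called in the conductor-like model of acetonitrile, with the methyl member the lower.

How often such an estimate holds was counted on some computed cases of the class; for further cases it may hold less often.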